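On seeing `[H]/N=[C:7]1/[CH2:8]CC[CH2:6][O:4]1` beside its products `[H][H]` and `N=[C:7]=[CH:8]CC[CH:6]=[O:4]`, the forecaster thought of a ring fragmentation done in one pass. The drawn structures set the task. H6 sits on C6, the carbon that bears the ring oxygen O4. H8 sits on C8, the ring carbon next to the imino carbon C7. The bonds C6-H6 and C8-H8 break, the ring bond C7-O4 breaks, and the bond H8-H6 forms. What is left of the ring is an open chain with an aldehyde at one end and a cumulated carbon-nitrogen unit at the other. The six reacting atoms make up a six-membered ring at the transition state.

How high would the climb be? The forecaster reasoned that two hydrogens on carbons across a ring could be brought into contact only through a badly distorted arrangement. It thought that the ring oxygen should ease the release of H6 because a carbonyl group develops at that end. It reasoned that the nitrogen lone pair would support the emerging cumulated carbon and thereby ease the cleavage at C7. The forecaster judged that neither help could make up for the rupture of two carbon-hydrogen bonds in one event. It therefore expected a barrier in the upper range of concerted dihydrogen extrusions.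

Where on the path would the transition state lie? The forecaster expected a product-like saddle point, because it thought the step should cost much energy overall. It pictured the bonds from carbon to hydrogen as considerably stretched, and it pictured the ring carbon-oxygen bond as largely broken. From that it guessed a length for C6-H6 and a length for C7-O4.

Now the geometry. In the starting ring the calculation gives C6-H6 at 1.11 Å at the reactant end of the path and C7-O4 at 1.37 Å. At the saddle point it gives H8-H6 at 0.95 Å and C8-H8 at 1.51 Å and C7-O4 at 2.08 Å and C6-H6 at 1.57 Å at the transition state. For the free dihydrogen it gives H8-H6 at 0.76 Å at the product end of the path.

How far have the bonds gone? One convention is needed here: the charges are IAO charges and the bond orders are of Wiberg's kind, in the IAO basis, at B3LYP-D3(BJ)/def2-SVP. By the calculation, C7-O4 has made 74% of its change in bond order at the transition state, and C6-H6 has made 64% of its change in bond order. For the other two bonds, C8-H8 has made 61% of its change in bond order, and H8-H6 has made 49% of its change in bond order. By this measure on average the four forming and breaking bonds stand at 62% of their change in bond order. As for the course of the path, the path has a single stage, and along the path C6-H6 and C8-H8 change together.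

Where does the charge go? On the oxygen side the calculation gives -0.36 e on O4 at the reactant end of the path and -0.04 e on C6. At the saddle point it gives -0.48 e on O4 at the transition state and 0.18 e on C6. For the hydrogen that leaves C6 it gives -0.06 e on H6.

What does the step cost? A word on the energies: unless something else is named, an energy here is an electronic energy at ωB97M-V/def2-TZVP on geometries from B3LYP-D3(BJ)/def2-SVP in the gas phase, and a barrier is counted from the minimum at the reactant end of the path. The calculation gives a barrier of 97.8 kcal/mol in electronic energy above the minimum at the reactant end of the path at ωB97M-V/def2-TZVP//B3LYP-D3(BJ)/def2-SVP in the gas phase. For the whole step it gives a reaction energy of 53.4 kcal/mol in electronic energy between the minima at the two ends of the path at ωB97M-V/def2-TZVP//B3LYP-D3(BJ)/def2-SVP in the gas phase.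

The guesses can now be taken one at a time. On the height of the climb: the blind forecast of 79.0 kcal/mol for the barrier in electronic energy above the minimum at the reactant end of the path at ωB97M-V/def2-TZVP//B3LYP-D3(BJ)/def2-SVP in the gas phase came out 18.8 kcal/mol too low. On the ring bond at the saddle point: the blind forecast of 2.02 Å for C7-O4 at the transition state came out 0.06 Å too short, which counts as a hit. On the bond from C6 to its hydrogen: the forecast of 1.48 Å for C6-H6 came out 0.09 Å too short, which counts as a hit. On the place of the saddle point along the path: the blind forecast that the transition state would be late holds: the transition state is late.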